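What can be read off the drawing before any number is asked for? The reactant `[H]/[N:6]=[C:5](\N)[C:1](C)(N)[C:8](=O)O` has a saturated carbon, C1, that bears four different partners: a methyl group, an amino group, the carboxyl carbon C8 and the amidine carbon C5. C5 in turn carries an amino group and is doubly bonded to N6, which holds one hydrogen. C8 is the carbon of a carboxylic acid group. In the product `C/[C:1](N)=[C:5](\N)[NH:6][C:8](=O)O` that acid group sits on N6. Reading one drawing against the other, N6-C8 forms and C8-C1 breaks. C5-C1 rises to a double bond, and N6-C5 drops to a single bond. The reacting atoms C1, C5, N6 and C8 form a ring of four atoms at the transition state.

What would one expect from this alone? The forecaster reasoned that the lone pair on N6 could reach an empty orbital on the carboxyl carbon. It reasoned that the amino group on C5 should make N6 a readier nucleophile. N6 should therefore swing toward C8 and begin its bond, and only then should C8 let go of C1. The forecaster pictured a single transition state but a path in two stages, an addition followed by a departure. It expected the transition state to be central on the path, where the small ring should be at its tightest. The forecaster thought that the four-centre geometry should keep the barrier costly even with the acyl carbon helping.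

To test any of this, two conventions have to be fixed. On the energies: energies are given in electronic energy at B3LYP-D3(BJ)/def2-SVP in the gas phase, unless something else is named, and a barrier is counted from the minimum at the reactant end of the path. On the bonds: the bond orders are of Wiberg's kind, in the IAO basis.

Where do C8 and its two partners stand at the reactant end of the path? In the calculation, at 1% of the stretch of the path in which the bonds change the electronic energy at B3LYP-D3(BJ)/def2-SVP in the gas phase is 12.2 kcal/mol above the minimum at the reactant end of the path, with N6-C8 at 2.18 Å (bond order 0.10), C8-C1 at 1.58 Å (0.88).

What has to be known next is the sequence of the two bonds. The blind forecast that N6-C8 would change before C8-C1 along the path holds: along the path C8-C1 lags behind N6-C8. Does that sequence split the path into parts? On the shape of the path, the forecast that the path would run in two stages does not hold: the path runs in one stage.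

Where on this path is the top? The transition state lies at 48% of the stretch of the path in which the bonds change. That is a position along the stretch; the character of the saddle point is a separate question, and here the blind forecast that the transition state would be central does not hold: judged by how far the bond changes have come, the transition state is late.

How high is the top? The path's own level yields a barrier of 45.8 kcal/mol in electronic energy above the minimum at the reactant end of the path at B3LYP-D3(BJ)/def2-SVP in the gas phase. A second level on the same geometries returns a barrier of 49.6 kcal/mol in electronic energy above the minimum at the reactant end of the path at ωB97M-V/def2-TZVP//B3LYP-D3(BJ)/def2-SVP in the gas phase. As to the height, the blind forecast of 38.0 kcal/mol for the barrier in electronic energy above the minimum at the reactant end of the path at B3LYP-D3(BJ)/def2-SVP in the gas phase was 7.8 kcal/mol too low.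

What remains to look at is the product end, where C8 should be inspected once again against both N6 and C1. The computed path shows that at 99% of the stretch of the path in which the bonds change the electronic energy at B3LYP-D3(BJ)/def2-SVP in the gas phase is 18.4 kcal/mol above the minimum at the reactant end of the path, with N6-C8 at 1.40 Å (bond order 1.05), C8-C1 at 2.65 Å (0.03).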